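Let me begin with what the forecaster could see: the structures, the bonds that change, the level and the medium. It had no number from the calculation, and neither do you yet. Here is the reaction it had in front of it: `O=[N+]([O-])c1ccc([C:1]#[N+:4][CH2-:9])cc1.[CH:6]#[CH:7]>>O=[N+]([O-])c1ccc([C:1]2=[N:4][CH2:9][CH:7]=[CH:6]2)cc1`. As drawn, from left to right, this step is a 1,3-dipolar cycloaddition of a nitrile ylide to an alkyne. Partner A is `[CH2-:9][N+:4]#[C:1]c1ccc([N+](=O)[O-])cc1`, which bears C1, N4 and C9, and partner B is `[CH:6]#[CH:7]`, which bears C6 and C7.

What can you read off the drawing? In partner A, C1 bears the nitrophenyl ring, N4 carries a formal positive charge and C9 a formal negative charge. Partner B is two carbons joined by a triple bond. C1-C6 and C9-C7 form. The product as drawn holds a five-membered ring.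

What would somebody reason from this alone? The forecaster reasoned that C9 would be the nucleophilic end of the dipole (probably a mistake, as in a nitrile ylide of this kind that end is usually the nitrile carbon, C1), so C9-C7 should be the shorter new bond at the transition state. It reasoned that the nitrophenyl ring would partly shield C1, and it expected C1-C6 to be the longer one. The forecaster thought that partner A would be a reactive dipole, and it expected a low barrier even with plain partner B. It also reasoned that the nitro group should pull electron density out of the dipole and raise that barrier somewhat. The forecaster concluded that a strongly exothermic step should have an early transition state, with both forming bonds still long.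

Now to the calculation. How many stages are there? The path has a single stage. And how high is the climb? First the terms: the level is M06-2X/def2-TZVP//B3LYP-D3(BJ)/def2-SVP in the gas phase, the energies are given in electronic energy with zero-point energy and a barrier is counted from the complex of the two partners, unless something else is named. With the saddle point and the minima on both sides kept as optimised at B3LYP-D3(BJ)/def2-SVP, the barrier in electronic energy with zero-point energy above the complex of the two partners in the gas phase comes to 8.6 kcal/mol at B3LYP-D3(BJ)/def2-SVP, 8.0 kcal/mol at B3LYP-D3(BJ)/6-31G(d), 10.4 kcal/mol at M06-2X/6-311+G(d,p), 11.4 kcal/mol at ωB97X-D/6-311+G(d,p) and 10.6 kcal/mol at M06-2X/def2-TZVP. The blind forecast of 10.0 kcal/mol for the barrier in electronic energy with zero-point energy above the complex of the two partners at M06-2X/def2-TZVP//B3LYP-D3(BJ)/def2-SVP in the gas phase was 0.6 kcal/mol too low, which counts as a hit.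

What does it cost to bring the partners into shape for the transition state? The electronic distortion energy of partner B at B3LYP-D3(BJ)/def2-SVP in the gas phase, 5.0 kcal/mol, is smaller than that of partner A, 9.9 kcal/mol. Set against this comes an electronic interaction energy of -10.2 kcal/mol between the two distorted partners at the transition state at B3LYP-D3(BJ)/def2-SVP in the gas phase. Between the two ends of the path stands a -85.8 kcal/mol reaction energy in electronic energy with zero-point energy between the minima at the two ends of the path at M06-2X/def2-TZVP//B3LYP-D3(BJ)/def2-SVP in the gas phase.

What about the new bonds themselves? The optimised structure has C1-C6 measuring 2.41 Å at the transition state, against C1-C6 measuring 1.48 Å at the product end of the path. The blind forecast of 2.60 Å for C1-C6 at the transition state was 0.19 Å too long. Turn to the second new bond, and you find C9-C7 measuring 2.51 Å, against C9-C7 measuring 1.50 Å at the product end of the path. The blind forecast of 2.20 Å for C9-C7 at the transition state was 0.31 Å too short. C9-C7 at the transition state, 2.51 Å, is longer than C1-C6, 2.41 Å.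

How far have these bonds come? The charges are IAO charges and the bond orders are of Wiberg's kind, in the IAO basis, at B3LYP-D3(BJ)/def2-SVP. In these terms the structure shows a C1-C6 bond order of 0.21 at the transition state and a C9-C7 bond order of 0.21. Beside them you see a C6-C7 bond order of 2.73 and a C9-N4 bond order of 1.46. Charge moves as well: partner A has given up 0.09 e of charge at the transition state, and partner B has taken up 0.09 e of charge at the transition state. Now the progress of each bond: C1-C6 has covered 18% of the way to its product bond order at the transition state, and C9-C7 has covered 20% of the way to its product bond order. On average the two forming bonds stand at 19% of their change in bond order. C9-C7 and C1-C6 are about equally far along at the transition state. As to the position of the saddle point on the path, the blind forecast that the transition state would be early holds: the saddle point is early.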